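In `C[C@H:6]1[CH:5]=[C:2](c2cccc(Cl)c2)[CH2:1][N:3]=[N:7]1>>C/[CH:6]=[CH:5]/[C:2](c1cccc(Cl)c1)=[CH2:1].[N:3]#[N:7]`, C6 carries a methyl group and one hydrogen, C1 is a methylene carbon, and C2, next to C1, carries a chlorophenyl group with its chlorine meta to the point of attachment. As drawn, from left to right, this step is a retro-Diels-Alder loss of dinitrogen from a 3,6-dihydropyridazine to a diene. The reactant is a six-membered ring of C6, C5, C2, C1, N3 and N7, with a stereocentre at C6 and double bonds between C5 and C2 and between N3 and N7. C5 carries one hydrogen. The two nitrogen atoms are neighbours, N7 bonded to C6 and N3 bonded to C1. The products are two molecules, the diene `[CH2:1]=[C:2](/[CH:5]=[CH:6]/C)c1cccc(Cl)c1` and dinitrogen, `[N:3]#[N:7]`. C6-N7 breaks and C1-N3 breaks, and N3-N7 rises to a triple bond. C6-C5 rises to a double bond, C2-C1 rises to a double bond, and C5-C2 drops to a single bond. The C6-C5 double bond is drawn trans, with the methyl group and C2 on opposite sides of it, and the stereocentre at C6 is gone. Each barrier stands above the reactant at its lowest located minimum; barriers are told in electronic energy, at B3LYP-D3(BJ)/def2-SVP; the geometries are those optimised in the gas phase, and a solvent model enters by single-point energies on them. The barrier of this step is 9.0 kcal/mol in the gas phase, 10.0 kcal/mol in a conductor-like polarizable continuum model of toluene, and the shift is +1.0 kcal/mol. Taking the 345 counted steps of the class together, the median of the shifts is +1.0 kcal/mol, and +0.5 kcal/mol to +1.2 kcal/mol is the span of eight in ten; this step, itself counted, lies within that span. Should a further step of the class come up, to get the barrier in the conductor-like model of toluene, add 1.0 kcal/mol to the one in the gas phase; the margin that goes with the estimate is 0.5 kcal/mol (so far does the span reach from its median); such a margin leaves the continuum model's own error aside. Put to this step, the rule gives 9.0 kcal/mol plus 1.0 kcal/mol, or 10.0 kcal/mol: to the tenth the barrier computed in the conductor-like model of toluene; without the 1.0 kcal/mol of the rule the gap is 1.0 kcal/mol.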